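`o1[cH:3][cH:8][cH:6][cH:1]1.CC/[CH:5]=[CH:7]/[N+](=O)[O-]`

Six carbon atoms form the ring in which the bonds change at the saddle point: C3, C8, C6 and C1 of the furan `o1[cH:3][cH:8][cH:6][cH:1]1`, and C5 and C7 of the nitroalkene `CC/[CH:5]=[CH:7]/[N+](=O)[O-]`. C5 bears the ethyl group and C7 the nitro group.

What has to happen between them? C3-C5 forms and C1-C7 forms. C8-C6 rises to a double bond. C3-C8 drops to a single bond, as does C6-C1, as does C5-C7. The product `CC[C@H:5]1[C@@H:3]2O[C@@H:1]([CH:6]=[CH:8]2)[C@@H:7]1[N+](=O)[O-]` keeps the furan oxygen as a bridge between C3 and C1. The transition state located for this product is the exo one.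

Where do the structures come from? The saddle point and the minima on both sides were optimised at B3LYP-D3(BJ)/def2-SVP in the gas phase, and every further level is a single point on those structures. As for the convention, energies are given in electronic energy at B3LYP-D3(BJ)/def2-SVP in the gas phase, unless something else is named, and a barrier is counted from the separated molecules.

How high is the barrier at the level of the optimisation? The answer for this saddle point is a barrier of 16.4 kcal/mol in electronic energy above the separated molecules at B3LYP-D3(BJ)/def2-SVP in the gas phase.

What remains when the dispersion term is left out? The single points then yield a barrier of 25.2 kcal/mol in electronic energy above the separated molecules at B3LYP/def2-SVP//B3LYP-D3(BJ)/def2-SVP in the gas phase. Said as a difference, at B3LYP-D3(BJ)/def2-SVP, in electronic energy, the D3(BJ) dispersion term lowers the barrier, counted from the separated molecules, by 8.7 kcal/mol.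

What does the other basis set with the same functional and dispersion term give? Here the climb is a barrier of 14.9 kcal/mol in electronic energy above the separated molecules at B3LYP-D3(BJ)/6-31G(d)//B3LYP-D3(BJ)/def2-SVP in the gas phase.

Next come the two levels built on the second functional. One of them has a barrier of 17.0 kcal/mol in electronic energy above the separated molecules at M06-2X/6-311+G(d,p)//B3LYP-D3(BJ)/def2-SVP in the gas phase. The other has a barrier of 19.7 kcal/mol in electronic energy above the separated molecules at M06-2X/def2-TZVP//B3LYP-D3(BJ)/def2-SVP in the gas phase.

The third functional closes the list of barriers with a barrier of 19.3 kcal/mol in electronic energy above the separated molecules at ωB97X-D/6-311+G(d,p)//B3LYP-D3(BJ)/def2-SVP in the gas phase.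

How does the product stand against the two separate reactants? At the level of the optimisation the calculation finds a reaction energy of -9.1 kcal/mol in electronic energy between the separate, relaxed molecules of the two sides at B3LYP-D3(BJ)/def2-SVP in the gas phase. For the level named just before, the value is a reaction energy of -13.4 kcal/mol in electronic energy between the separate, relaxed molecules of the two sides at ωB97X-D/6-311+G(d,p)//B3LYP-D3(BJ)/def2-SVP in the gas phase.

Which way, and by how much, does each barrier differ from that of the optimisation level? In the same order of levels: in electronic energy in the gas phase, the change from B3LYP-D3(BJ)/def2-SVP to B3LYP-D3(BJ)/6-31G(d)//B3LYP-D3(BJ)/def2-SVP lowers the barrier, counted from the separated molecules, by 1.6 kcal/mol. In electronic energy in the gas phase, the change from B3LYP-D3(BJ)/def2-SVP to M06-2X/6-311+G(d,p)//B3LYP-D3(BJ)/def2-SVP moves the barrier, counted from the separated molecules, by 0.6 kcal/mol, which counts as about the same. In electronic energy in the gas phase, the change from B3LYP-D3(BJ)/def2-SVP to M06-2X/def2-TZVP//B3LYP-D3(BJ)/def2-SVP raises the barrier, counted from the separated molecules, by 3.3 kcal/mol. In electronic energy in the gas phase, the change from B3LYP-D3(BJ)/def2-SVP to ωB97X-D/6-311+G(d,p)//B3LYP-D3(BJ)/def2-SVP raises the barrier, counted from the separated molecules, by 2.8 kcal/mol.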